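`CC[C@@:2]1(c2ccc(Br)cc2)[CH2:8][C:4](=O)[O:7]1`

C8-C4 and C2-O7 are the bonds that have to break in `CC[C@@:2]1(c2ccc(Br)cc2)[CH2:8][C:4](=O)[O:7]1>>CC[C:2](c1ccc(Br)cc1)=[CH2:8].O=[C:4]=[O:7]`, and C8-C2 and O7-C4 are the two that each rise to a double bond. The step drawn here, read from left to right, is a loss of carbon dioxide from a beta-lactone ([2+2] cycloreversion to an alkene).

Where do these four bonds lie in the reactant? The reactant is `CC[C@@:2]1(c2ccc(Br)cc2)[CH2:8][C:4](=O)[O:7]1`, and C2, C8, C4 and O7 make up its four-membered ring. All four bonds in question are the edges of this ring, and the ring has no other edges. The two that break, C8-C4 and C2-O7, share no atom, and each of the four ring atoms belongs to one of them.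

What sits at each ring atom? C2 is a quaternary carbon: it bears an ethyl group and a para-bromophenyl group, along with its ring partners C8 and O7. These four substituents are all different, and C2 is drawn as a stereocentre of defined configuration. C8 is a methylene group with two hydrogens, set between C2 and C4. C4 is the carbonyl carbon of the cyclic ester, with its carbonyl oxygen outside the ring. O7 is the ester oxygen that links C4 to C2. No atom carries a formal charge.

What is new on the right of the arrow? The ring is gone, and there are two neutral molecules. In `[CH2:8]=[C:2](CC)c1ccc(Br)cc1`, C8-C2 is now a double bond: C2 bears the ethyl and para-bromophenyl groups and is no longer a stereocentre, and C8 is a terminal methylene end. In `O=[C:4]=[O:7]`, C4 stands between two doubly bonded oxygens, and O7 is one of them.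

Electronic energies in the gas phase, barriers from the reactant at its lowest located minimum; both levels on geometries from B3LYP-D3(BJ)/def2-SVP. From M06-2X/def2-TZVP to ωB97M-V/def2-TZVP this step's barrier goes from 38.6 kcal/mol to 38.8 kcal/mol: by +0.2 kcal/mol. Of its class 166 steps are computed alike: for them that move has a median of -0.6 kcal/mol, and eight of ten lie between -1.2 kcal/mol and 0.0 kcal/mol: this step lies over the upper end of that span. The barrier at M06-2X/def2-TZVP with the class's median added came within 0.6 kcal/mol of the barrier at ωB97M-V/def2-TZVP in eight of ten or more of these steps: allow for as much on a next step of the class. Held against this step: the sum, 38.0 kcal/mol, lies 0.8 kcal/mol from the barrier at ωB97M-V/def2-TZVP, 38.8 kcal/mol: outside the allowance.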